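`[H]/N=[CH:5]/[CH3:1].C[NH:6][CH:4]=[O:8]`

Six atoms make up the ring in which everything happens here: C1, C5, H5, C4, O8 and H1. Before any number is brought in, what do the structures themselves say? One partner is `[H]/N=[CH:5]/[CH3:1]`, an imine whose carbon C5 carries H5 and whose neighbouring methyl carbon C1 carries H1. The other is `C[NH:6][CH:4]=[O:8]`, in which C4 is double-bonded to O8 and single-bonded to N6. The products are `N=[C:5]=[CH2:1]` and `C[NH:6][CH2:4][OH:8]`.

Reading one side against the other gives the list of changes. C5-H5 breaks and C4-H5 forms, so H5 passes from carbon to carbon. C1-H1 breaks and O8-H1 forms, so H1 passes from carbon to oxygen. C1-C5 rises to a double bond, and C4-O8 drops to a single bond. Two hydrogen atoms cross between the partners in the same step.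

That leaves the questions which drawings cannot settle. How high is the climb? Where on the path does the transition state lie? Do the two hydrogen transfers run as a single event, and how far has each of the four bonds come at the top?

Two conventions have to be fixed to make any answer readable. On energies: the level is B3LYP-D3(BJ)/def2-SVP in the gas phase and the energies are given in electronic energy, unless something else is named; a barrier is counted from the complex of the two partners. On bonds: by bond order is meant the Wiberg bond order in the IAO basis.

Now to the path. The place to look is the middle of the ring, where each hydrogen stands between the atom it leaves and the atom it joins; the calculation gives that at 50% of the stretch of the path in which the bonds change the electronic energy at B3LYP-D3(BJ)/def2-SVP in the gas phase is 76.9 kcal/mol above the complex of the two partners, with C4-H5 at 1.26 Å (bond order 0.59), O8-H1 at 1.27 Å (0.38), C5-H5 at 1.51 Å (0.33), C1-H1 at 1.31 Å (0.52).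

Is that point the top? According to the calculation, the transition state comes at 53% of the stretch of the path in which the bonds change, and judged by how far the bond changes have come, the transition state is central.

What of the two transfers? The calculation finds that along the path the bonds change in one stage. For the hydrogen travelling between carbons, at the transition state, C5-H5 and C4-H5 are about equally far along. For the one travelling to oxygen, O8-H1 and C1-H1 are about equally far along at the transition state. Setting the two new bonds side by side, at the transition state, O8-H1 is less advanced than C4-H5.

How high, then, is the climb? The calculation gives a barrier of 77.1 kcal/mol in electronic energy above the complex of the two partners at B3LYP-D3(BJ)/def2-SVP in the gas phase. A second treatment of the energy on the same geometry gives a barrier of 80.1 kcal/mol in electronic energy above the complex of the two partners at ωB97M-V/def2-TZVP//B3LYP-D3(BJ)/def2-SVP in the gas phase.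

What remains to check is the product end, where H5 and H1 sit on their new atoms and the distances back to C5 and C1 tell what is left of the old bonds: at 99% of the stretch of the path in which the bonds change the electronic energy at B3LYP-D3(BJ)/def2-SVP in the gas phase is 56.4 kcal/mol above the complex of the two partners, with C4-H5 at 1.12 Å (bond order 0.90), O8-H1 at 0.98 Å (0.76), C5-H5 at 2.00 Å (0.03), C1-H1 at 1.75 Å (0.10).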